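Let us put the two reactions side by side on the board and begin with what is drawn. One partner is the same in both, `[O-:2][N+:4]#[C:5]Br`: bromine sits on C5, C5 is bonded to N4, and N4 carries O2, with a formal plus on N4 and a formal minus on O2. The other partner is `[CH2:7]=[CH:6]C(=O)C(C)C` in one member and `[CH2:7]=[CH:6]C(=O)C(C)(C)C` in the other. Both have a double bond between C6 and C7. C7 is the methylene end, and C6 carries the carbonyl group. Two bonds form, C5-C6 and O2-C7, while C6-C7 drops to a single bond and N4-C5 drops to a double bond. The drawn products, `CC(C)C(=O)[C@H]1CON=C1Br` and `CC(C)(C)C(=O)[C@@H]1CON=C1Br`, each contain a ring of five atoms.

What have we changed? A hydrogen on the branching carbon of the isopropyl group becomes a methyl group, and that gives the tert-butyl group. The branching carbon is bonded to the carbonyl carbon, and the carbonyl carbon is bonded to C6. The change sits on no reacting atom and next to none.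

What does a change at that distance do to the barrier? Does it reach the new bond at C6? Does it reach O2-C7, at the other end of the forming ring? Where does the step end in each member?

Energies need a convention: what follows is electronic energy at ωB97M-V/def2-TZVP on geometries from B3LYP-D3(BJ)/def2-SVP in the gas phase wherever nothing else is named, with each barrier counted from the separated molecules. With the two members side by side, going from the isopropyl member to the tert-butyl member raises the barrier in electronic energy above the separated molecules at ωB97M-V/def2-TZVP//B3LYP-D3(BJ)/def2-SVP in the gas phase by 1.3 kcal/mol, from 8.3 kcal/mol to 9.6 kcal/mol.

Now we turn to the two saddle points, and for these the charges are IAO charges and the bond orders are of Wiberg's kind, in the IAO basis, at B3LYP-D3(BJ)/def2-SVP. Where on the path do they stand? The transition state is early in both members.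

We start from C6, the atom that carries the carbonyl group, and from its new bond to C5. How far has C5-C6 come, set against O2-C7? On the isopropyl side of the board, O2-C7 and C5-C6 are about equally far along at the transition state of the isopropyl member. On the tert-butyl side, O2-C7 and C5-C6 are about equally far along at the transition state of the tert-butyl member.

And what of each bond's progress across the pair, and of the charges on the four atoms that join up? Setting the two structures against each other, the two members are about the same in the share of its change in bond order that C5-C6 has made, the share of its change in bond order that O2-C7 has made, the charge on C5, the charge on O2, the charge on C6 and the charge on C7, all at the transition state.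

Now the end of the step, with the ring closed in each member: the reaction energy in electronic energy between the separate, relaxed molecules of the two sides at ωB97M-V/def2-TZVP//B3LYP-D3(BJ)/def2-SVP in the gas phase for the isopropyl member, -55.1 kcal/mol, and that for the tert-butyl member, -54.9 kcal/mol, are about the same.

We finish with the barrier pair from the geometry calculation itself: the barrier in electronic energy above the separated molecules at B3LYP-D3(BJ)/def2-SVP in the gas phase for the isopropyl member, 3.4 kcal/mol, is lower than that for the tert-butyl member, 4.6 kcal/mol.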